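`C[c:3]1[c:11]([O:7][CH2:5][CH:2]=[CH2:1])[cH:12][cH:13][cH:4][cH:10]1>>C[C@@:3]1([CH2:1][CH:2]=[CH2:5])[C:11](=[O:7])[CH:12]=[CH:13][CH:4]=[CH:10]1`

The reactant is an allyl aryl ether with a methyl group on the ring carbon next to the one that bears the oxygen. The product is a cyclohexadienone whose methyl-bearing carbon now carries the allyl group as well. One bond forms, C3-C1, and one bond breaks, O7-C5.

The IAO charges on the labelled atoms, at B3LYP-D3(BJ)/def2-SVP, in e, each at the reactant end of the path, at the transition state and at the product end: C3 -0.01, 0.01, -0.01; C11 0.19, 0.26, 0.35; O7 -0.34, -0.46, -0.42; C5 -0.04, -0.15, -0.28; C2 -0.13, -0.16, -0.11; C1 -0.29, -0.21, -0.22; C12 -0.20, -0.19, -0.19; C13 -0.13, -0.13, -0.10; C4 -0.16, -0.16, -0.16; C10 -0.14, -0.14, -0.10.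

O7 is the ether oxygen of the reactant and the carbonyl oxygen of the product. C5 is the methylene carbon of the allyl group, bonded to O7 in the reactant and a terminal alkene carbon in the product. In the calculation, the two largest shifts toward negative charge among the labelled atoms on the way to the transition state are O7's and C5's: 0.12 e and 0.11 e.

Of the whole shift in charge on the labelled atoms about half lies before the transition state.

Once more in the order reactant end of the path, transition state, product end, the bonds that change have these Wiberg orders (IAO basis, at B3LYP-D3(BJ)/def2-SVP): C3-C1 0.00, 0.34, 0.92; O7-C5 0.94, 0.28, 0.00; C11-O7 1.05, 1.45, 1.79; C5-C2 1.02, 1.52, 1.96; C3-C11 1.31, 1.15, 0.93; C2-C1 1.97, 1.42, 1.04; C10-C3 1.44, 1.25, 1.01; C11-C12 1.39, 1.19, 1.08; C12-C13 1.42, 1.60, 1.74; C13-C4 1.45, 1.28, 1.13; C4-C10 1.41, 1.58, 1.81.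

C3 is the ring carbon that holds the methyl group, and C1 is the terminal alkene carbon of the allyl group in the reactant. For these two bonds the computed orders show that at the transition state O7-C5, which breaks, has gone through 71% of its change in bond order, the most among the bonds that form or break, and C3-C1, which forms, through 37%, the least.

In the mode that belongs to the single imaginary frequency of 348i cm-1 at the transition state, C3-C1 and O7-C5 share the stretching of the two forming and breaking bonds about evenly: 50% and 50%.

Reactant end of the path, transition state, product end: in that order, the sum of the Wiberg orders of the changing bonds that end at one atom: O7 (O7-C5 and C11-O7): 1.99, 1.73, 1.79, the transition state's neither the lowest nor the highest of the three by as much as 0.10; C5 (O7-C5 and C5-C2): 1.96, 1.80, 1.96, the transition state's the lowest of the three.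

The transition state has the chair shape, with the allyl carbons, O7 and two ring carbons as its reacting atoms. For reaching it from the allyl aryl ether the calculation gives a barrier of 40.8 kcal/mol in electronic energy above the reactant at its lowest located minimum at ωB97M-V/def2-TZVP//B3LYP-D3(BJ)/def2-SVP in the gas phase.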